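What does a group that sits one carbon away from an alkyne do to the barrier when difluoroketene adds across that alkyne?

Start with the drawing: `O=[C:4]=[C:3](F)F.COC(=O)OC[C:2]#[CH:8]>>COC(=O)OC[C:2]1=[CH:8][C:4](=O)[C:3]1(F)F`. The ketene `O=[C:4]=[C:3](F)F` offers C3, which carries the two fluorines, and C4, which carries the oxygen. The alkyne `[CH:8]#[C:2]COC(=O)OC` offers C2, which carries a methylene, and C8, which carries a hydrogen. C3-C2 forms, C4-C8 forms, C3-C4 drops to a single bond, and C2-C8 drops to a double bond. The product `COC(=O)OCC1=CC(=O)C1(F)F` has a four-membered ring with a ketone in it.

Now make the one change. The second alkyne is `[CH:8]#[C:2]CC[Si](C)(C)C`, and it gives `C[Si](C)(C)CC[C:2]1=[CH:8][C:4](=O)[C:3]1(F)F` with the same ketene. C2 and C8 are untouched, and so is the methylene on C2. What differs hangs on that methylene: a methoxycarbonyloxy group, attached through oxygen, or a (trimethylsilyl)methyl group, attached through carbon. The change therefore sits on no atom that gains a bond, but on a neighbour of one.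

That leaves plain questions for anyone planning this addition. Does the barrier move at all, and in which direction? Does the new bond at C2 respond, or the one at the other alkyne carbon?

For the energies that come, unless the sentence names something else, read every energy as electronic energy at ωB97M-V/def2-TZVP on geometries from B3LYP-D3(BJ)/def2-SVP in the gas phase and every barrier as measured from the separated molecules. On the barrier, from the methoxycarbonyloxy member to the (trimethylsilyl)methyl member the barrier in electronic energy above the separated molecules at ωB97M-V/def2-TZVP//B3LYP-D3(BJ)/def2-SVP in the gas phase goes down by 3.6 kcal/mol, from 8.4 kcal/mol to 4.8 kcal/mol.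

Now the transition states, one bond at a time. For any talk of bond progress, the bond orders are of Wiberg's kind, in the IAO basis, at B3LYP-D3(BJ)/def2-SVP. C3-C2 starts at the carbon that holds the methylene, so that is the bond to look at next. The optimised structures show C3-C2 at 2.81 Å and C4-C8 at 1.93 Å at the transition state of the methoxycarbonyloxy member, and C3-C2 at 2.79 Å and C4-C8 at 1.97 Å at the transition state of the (trimethylsilyl)methyl member. Put side by side, the two members are about the same in the C3-C2 distance, the mean share of their change in bond order that the two forming bonds have made and the synchronicity, all at the transition state.

Then the other end of the alkyne, where C8 carries only its hydrogen. Here C4-C8 at the transition state of the methoxycarbonyloxy member, 1.93 Å, is shorter than that bond at the transition state of the (trimethylsilyl)methyl member, 1.97 Å.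

Which of the two new bonds has come further in each case? C4-C8 is further along than C3-C2 at the transition state of the methoxycarbonyloxy member, and C4-C8 is further along than C3-C2 at the transition state of the (trimethylsilyl)methyl member.

Where does the saddle point lie between the separate molecules and the ring? On that, the transition state is early in both members.

The path ends at the ring ketone, and there the reaction energy in electronic energy between the separate, relaxed molecules of the two sides at ωB97M-V/def2-TZVP//B3LYP-D3(BJ)/def2-SVP in the gas phase for the methoxycarbonyloxy member, -74.8 kcal/mol, and that for the (trimethylsilyl)methyl member, -74.5 kcal/mol, are about the same.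

One reading remains, from the calculation that supplied the geometries: the barrier in electronic energy above the separated molecules at B3LYP-D3(BJ)/def2-SVP in the gas phase for the methoxycarbonyloxy member, 2.6 kcal/mol, is higher than that for the (trimethylsilyl)methyl member, 0.3 kcal/mol.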